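Start with the groups around the reacting atoms in `C[S:1][O:7][C@@H:5](C)[C:2]#[C:8]C1OCCO1>>C[S@:1](=[O:7])[C:8](C1OCCO1)=[C:2]=[CH:5]C`. S1 carries a methyl group and is bound to O7. O7 sits on C5, which also carries a methyl group and a hydrogen. C5 is joined to the alkyne carbon C2, and the other alkyne carbon, C8, carries the dioxolane ring.

What changes across the arrow? C8-S1 forms and C5-O7 breaks. C2-C5 rises to a double bond, O7-S1 rises to a double bond, and C8-C2 goes from triple to double as drawn. The step drawn here, read from left to right, is a [2,3]-sigmatropic rearrangement of a propargylic sulfenate to an allenyl sulfoxide. The reacting atoms form a ring of five atoms at the transition state.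

What should you expect from these structures? The forecaster reasoned that soft, polarizable sulfur would make the new bond easy to start. It thought the methyl group on C5 would ease the partial positive charge developing there. The forecaster expected the acetal on C8 to raise the barrier slightly.

And the energy of the whole step? The forecaster reasoned that a weak sulfur-oxygen single bond would become a much stronger double bond. It expected the change from alkyne to allene to cost some energy. It expected the gain to outweigh that cost.

Now, what do we mean by the barrier? Keep one convention in mind: unless something else is named, barriers are counted from the reactant at its lowest located minimum and given in electronic energy, in the gas phase, at ωB97M-V/def2-TZVP//B3LYP-D3(BJ)/def2-SVP. On that count the calculation arrives at a barrier of 17.6 kcal/mol above the reactant at its lowest located minimum, in electronic energy at ωB97M-V/def2-TZVP//B3LYP-D3(BJ)/def2-SVP in the gas phase. The blind forecast of 18.0 kcal/mol for the barrier in electronic energy above the reactant at its lowest located minimum at ωB97M-V/def2-TZVP//B3LYP-D3(BJ)/def2-SVP in the gas phase turned out 0.4 kcal/mol too high, which counts as a hit.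

Where else can you start the count? You can begin at the end of the path itself, which gives a barrier of 17.0 kcal/mol above the minimum at the reactant end of the path, in electronic energy at ωB97M-V/def2-TZVP//B3LYP-D3(BJ)/def2-SVP in the gas phase.

Now keep the geometries and change the level. One set of structures, the saddle point and the minima on both sides as optimised at B3LYP-D3(BJ)/def2-SVP, gives a barrier in electronic energy above the reactant at its lowest located minimum in the gas phase of 18.5 kcal/mol at B3LYP-D3(BJ)/def2-SVP, 12.5 kcal/mol at PBE0-D3(BJ)/def2-TZVP, 23.2 kcal/mol at ωB97X-D/def2-SVP and 17.6 kcal/mol at ωB97M-V/def2-TZVP. What do two of those levels do beside the geometry's own? Set against B3LYP-D3(BJ)/def2-SVP, PBE0-D3(BJ)/def2-TZVP//B3LYP-D3(BJ)/def2-SVP lowers the barrier, counted from the reactant at its lowest located minimum, by 6.0 kcal/mol; both barriers are in electronic energy in the gas phase. On the other side, set against B3LYP-D3(BJ)/def2-SVP, ωB97X-D/def2-SVP//B3LYP-D3(BJ)/def2-SVP raises the barrier, counted from the reactant at its lowest located minimum, by 4.7 kcal/mol; both barriers are in electronic energy in the gas phase.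

What happens when you add a continuum medium? At B3LYP-D3(BJ)/def2-SVP, in electronic energy, the SMD (solvation model based on density) continuum model of acetonitrile in place of the gas phase lowers the barrier, counted from the reactant at its lowest located minimum, by 1.2 kcal/mol. Next, at B3LYP-D3(BJ)/def2-SVP, in electronic energy, a conductor-like polarizable continuum model of toluene in place of the gas phase moves the barrier, counted from the reactant at its lowest located minimum, by 0.5 kcal/mol: the two values count as about the same. Finally, at B3LYP-D3(BJ)/def2-SVP, in electronic energy, the SMD (solvation model based on density) continuum model of toluene in place of the gas phase moves the barrier, counted from the reactant at its lowest located minimum, by 0.3 kcal/mol: the two values count as about the same.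

Where does the step lead? The two ends of the path show a 4.3 kcal/mol reaction energy between the minima at the two ends of the path, in electronic energy at B3LYP-D3(BJ)/def2-SVP in the gas phase. The same ends show a -4.6 kcal/mol reaction energy between the minima at the two ends of the path, in electronic energy at ωB97M-V/def2-TZVP//B3LYP-D3(BJ)/def2-SVP in the gas phase. The step as a whole has a -3.7 kcal/mol reaction energy between the reactant and the product, each at its lowest located minimum, in electronic energy at ωB97M-V/def2-TZVP//B3LYP-D3(BJ)/def2-SVP in the gas phase. The blind forecast of -20.0 kcal/mol for the reaction energy in electronic energy between the reactant and the product, each at its lowest located minimum at ωB97M-V/def2-TZVP//B3LYP-D3(BJ)/def2-SVP in the gas phase turned out 16.3 kcal/mol too low.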